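How does the sulfur in this reaction end up bonded to carbon: `C[S@:2](=O)[O:1][CH2:5][C:7](C1OCCO1)=[CH2:8]>>C[S@@:2](=O)([CH2:8][C:7](C1OCCO1)=[CH2:5])=[O:1]`?

Start with the bonds that have to change. C8-S2 forms and C5-O1 breaks, in the same step. As drawn, from left to right, this step is a [2,3] rearrangement of an allyl sulfinate to an allyl sulfone.

Now read the groups on those atoms. S2 carries a methyl group and a terminal oxygen, and it is joined through O1 to the methylene carbon C5. C5 is bonded to C7, which carries a ring of five atoms, two of them oxygen, and which is double-bonded to the methylene end C8. That ring is drawn alike on both sides. The drawn structures also ask for three further changes: C7-C5 rises to a double bond, C8-C7 drops to a single bond, and O1-S2 rises to a double bond. S2, O1, C5, C7 and C8 are the reacting atoms, and they form a ring of five atoms at the transition state.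

That leaves some open questions. Does C5-O1 give way before C8-S2 takes shape, or does the order run the other way? Where between reactant and product does the saddle point lie? And what does it cost to get there?

Take the geometry to begin with. The saddle point shows lengths of 2.57 Å for C8-S2 and 2.09 Å for C5-O1 at the transition state. The two ends of the path supply the contrast: C5-O1 measuring 1.43 Å at the reactant end of the path and C8-S2 measuring 1.83 Å at the product end of the path.

How far has each bond come? For this question, the charges are IAO charges and the bond orders are of Wiberg's kind, in the IAO basis, at B3LYP-D3(BJ)/def2-SVP. The optimised structure has a C8-S2 bond order of 0.21 at the transition state and a C5-O1 bond order of 0.35. In terms of progress, C8-S2 stands at 28% of its change in bond order, while C5-O1 stands at 64% of its change in bond order. As for the sequence, along the path C5-O1 changes before C8-S2. The two forming and breaking bonds have made 46% of their change in bond order on average at the transition state, and this is a central transition state.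

What about the three atoms of the allyl unit and the oxygen on sulfur? At the same point the calculation has a C7-C5 bond order of 1.41 at the transition state, a C8-C7 bond order of 1.49 and an O1-S2 bond order of 1.01.

How is charge shared out between O1 and S2 on the way up? O1 has a charge of -0.57 e on O1 at the reactant end of the path and a charge of -0.76 e on O1 at the transition state. S2 has a charge of 1.26 e on S2 at the reactant end of the path and a charge of 1.43 e on S2 at the transition state.

Which motion carries the molecule across the saddle point? The structure has a single imaginary frequency of 315i cm-1, and of the stretching of the two forming and breaking bonds in the imaginary mode, C5-O1 makes up 83%. The path has a single stage.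

Now the energies, where energies are given in electronic energy with zero-point energy at PBE0-D3(BJ)/def2-SVP//B3LYP-D3(BJ)/def2-SVP in the gas phase, unless something else is named, and a barrier is counted from the reactant at its lowest located minimum. Reaching the saddle point takes a barrier of 35.0 kcal/mol in electronic energy with zero-point energy above the reactant at its lowest located minimum at PBE0-D3(BJ)/def2-SVP//B3LYP-D3(BJ)/def2-SVP in the gas phase. The step closes with a -1.5 kcal/mol reaction energy in electronic energy with zero-point energy between the reactant and the product, each at its lowest located minimum at PBE0-D3(BJ)/def2-SVP//B3LYP-D3(BJ)/def2-SVP in the gas phase. Oxidised sulfur needs a larger basis than def2-SVP. For steps of this kind the more reliable ωB97M-V/def2-TZVP puts the reaction energy about 10 kcal/mol lower than PBE0-D3(BJ)/def2-SVP does, which would make it about -12 kcal/mol with zero-point energy for this step.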